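`C[Si:5](C)(C)[CH2:4][C:8](Oc1ccccc1)=[O:6]`

Start with what sits on the reacting atoms as drawn. Si5 carries three methyl groups, and its fourth bond goes to C4, a methylene carbon with two hydrogens. The other neighbour of C4 is C8, the carbonyl carbon of an ester. C8 has a double bond to O6 and a single bond to the phenoxy oxygen, and that oxygen sits on an unsubstituted benzene ring of six carbons. The reactant is therefore the phenyl ester of trimethylsilylacetic acid. It is a neutral molecule with a silicon atom one carbon away from the carbonyl carbon. One molecule stands on each side, and the two are isomers: `C[Si:5](C)(C)[CH2:4][C:8](Oc1ccccc1)=[O:6]>>C[Si:5](C)(C)[O:6][C:8](Oc1ccccc1)=[CH2:4]`. As drawn, from left to right, this step is a 1,3-shift of a silyl group from carbon to oxygen.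

The changes all lie among Si5, C4, C8 and O6, which form a chain in the reactant, silicon at one end and oxygen at the other. Si5-O6 forms and Si5-C4 breaks. C4-C8 rises to a double bond, and C8-O6 drops to a single bond. The three methyl groups remain on Si5 through the step, the phenoxy group remains on C8, and C4 keeps both of its hydrogens.

The product is `[CH2:4]=[C:8](Oc1ccccc1)[O:6][Si:5](C)(C)C`, a silyl ketene acetal. What is new in it is the trimethylsilyl group on O6 and a carbon-carbon double bond that ends in a methylene group at C4. C8 now bears two singly bonded oxygens, O6 and the phenoxy oxygen.

Electronic energies in the gas phase, barriers from the reactant at its lowest located minimum; both levels on geometries from B3LYP-D3(BJ)/def2-SVP. This step's barrier is 40.3 kcal/mol at B3LYP/def2-SVP and 40.4 kcal/mol at B3LYP-D3(BJ)/def2-SVP: it moves by +0.1 kcal/mol. Of its class 83 steps are computed alike: for them that move has a median of +1.0 kcal/mol, and eight of ten lie between +0.1 kcal/mol and +1.7 kcal/mol: this step lies at the lower edge of that span. Add the class's median to a barrier at B3LYP/def2-SVP: in eight of ten or more of these steps the sum lay within 0.9 kcal/mol of the barrier at B3LYP-D3(BJ)/def2-SVP; on a next step of the class allow for as much. For this step the sum is 41.3 kcal/mol and the barrier at B3LYP-D3(BJ)/def2-SVP 40.4 kcal/mol: 0.9 kcal/mol apart, within the allowance; taken as it is, the barrier at B3LYP/def2-SVP misses that at B3LYP-D3(BJ)/def2-SVP by 0.1 kcal/mol; this step is itself among the 83 steps counted.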